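How far apart do two kinds of calculation put the barrier when acetic acid adds across a diaminoethene, and what do I allow for on a next step like it?

Start with what sits on the reacting atoms in `C[C:1](O)=[O:8].N[C:7](N)=[CH2:9]>>C[C@@:1]1(O)[O:8][CH2:9][C:7]1(N)N`: in acetic acid the carbonyl carbon C1 bears a methyl group and a hydroxyl group, with O8 as its carbonyl oxygen, and in the other molecule, an ethene, C7 bears two amino groups while C9 is the methylene end. A carbon-carbon bond forms, a carbon-oxygen bond forms, a carbon-carbon double bond becomes a single bond and a carbon-oxygen double bond becomes a single bond: this step and the other members of its class, steps that start from two molecules, taken from a public data set and computed anew, share this pattern of bonds. The sorting looks at the changing bonds and at which of them share an atom, at nothing beyond in the molecules; the members hold up to 10 non-hydrogen atoms.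

Now take the bonds one by one. C1-C7 forms and joins the carbonyl carbon to the carbon with the amino groups. O8-C9 forms and joins the carbonyl oxygen to the methylene end. C7-C9 drops to a single bond, and C1-O8 drops to a single bond. At the saddle point, C1, C7, C9 and O8 make up a ring of four reacting atoms. The product, `C[C@@:1]1(O)[O:8][CH2:9][C:7]1(N)N`, is an oxetane, a new four-membered ring of three carbons and one oxygen: C1 now bears the methyl group, the hydroxyl group, ring oxygen O8 and C7, and C9 is a ring methylene between C7 and O8.

Counted from the separated molecules: electronic energies, gas phase, geometries from B3LYP-D3(BJ)/def2-SVP throughout. The barrier of this step: 80.6 kcal/mol at B3LYP/def2-SVP; 74.1 kcal/mol at B3LYP-D3(BJ)/def2-SVP; the move, -6.5 kcal/mol. Of its class 193 steps are computed alike: for them that move has a median of -5.7 kcal/mol, and eight of ten lie between -7.1 kcal/mol and -4.8 kcal/mol: this step lies inside that span. For a next step of this class computed alike: add the class's median to the barrier at B3LYP/def2-SVP and allow for 1.4 kcal/mol: in eight of ten or more of these steps the sum lay that near the barrier at B3LYP-D3(BJ)/def2-SVP. Taken as it is, this step's barrier at B3LYP/def2-SVP misses the one at B3LYP-D3(BJ)/def2-SVP by 6.5 kcal/mol; adding the median gives 74.9 kcal/mol and leaves 0.8 kcal/mol: within the allowance. This step is one of the 193 steps counted.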